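`CO/[CH:6]=[CH:2]/[CH:9]=[CH2:4].C/[CH:7]=[CH:5]/[N+](=O)[O-]`

Student: How high is the barrier when these two molecules close to a ring, and what does the transition state look like?

Tutor: Let me begin with what a forecaster thought on seeing only the drawings, and then go through the calculation item by item. The forecaster reasoned that the methoxy group at one end of the four-carbon chain pushes electron density into that chain. It reasoned that the buildup would be greatest at the end remote from the methoxy group, C4. On the other molecule, the forecaster argued that the nitro group pulls density out of the double bond, and that this should leave C7 as the most depleted carbon. The bond between C4 and C7 was expected to be well advanced at the saddle point. The forecaster pictured C6 as only slightly engaged with C5 at that stage. The methyl group on C7 should, in the forecaster's view, stretch the C4-C7 contact somewhat. For the energy, the forecaster reasoned that a strong push on one side and a strong pull on the other should keep the barrier below that of partners without such groups. Finally, the forecaster judged that the skeletons would still be only slightly distorted, and that the saddle point should lie toward the reactant side.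

Now the structures themselves, with names for them: partner A is `[CH2:4]=[CH:9]/[CH:2]=[CH:6]/OC`, which bears C2, C4, C6 and C9, and partner B is `C/[CH:7]=[CH:5]/[N+](=O)[O-]`, which bears C5 and C7. As drawn, the whole step is `CO/[CH:6]=[CH:2]/[CH:9]=[CH2:4].C/[CH:7]=[CH:5]/[N+](=O)[O-]>>CO[C@H:6]1[CH:2]=[CH:9][CH2:4][C@H:7](C)[C@H:5]1[N+](=O)[O-]`. Two new bonds are needed, C4-C7 forms and C6-C5 forms, and the product is a six-membered carbon ring that carries the methoxy, nitro and methyl groups on three neighbouring carbons. Inside partner A the drawn double bonds change places: C4-C9 drops to a single bond, C2-C6 drops to a single bond, and C9-C2 rises to a double bond. In partner B, C7-C5 drops to a single bond. At the transition state the reacting atoms form a ring of six, in the endo arrangement.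

What are the two new contacts like at the saddle point? Take the one between the unsubstituted chain end and the methyl-bearing carbon. The optimised structure has a C4-C7 distance of 2.01 Å at the transition state. On this length, the forecast of 2.08 Å for C4-C7 was 0.07 Å too long, which counts as a hit. The other contact joins the methoxy-bearing carbon to the nitro-bearing carbon, and here the geometry shows a C6-C5 distance of 2.63 Å. The forecast of 2.65 Å for C6-C5 was 0.02 Å too long, which counts as a hit. For scale, the finished ring has a C4-C7 distance of 1.55 Å at the product end of the path and a C6-C5 distance of 1.56 Å.

Lengths say where the atoms are; bond orders say how much bonding there is. A word on definitions: charges are IAO charges and bond orders are Wiberg bond orders in the IAO basis, at B3LYP-D3(BJ)/def2-SVP. By that measure the bond order of C4-C7 at the transition state, 0.50, is larger than that of C6-C5, 0.16. Along the whole path, along the path the bonds change in one stage, and along the path C6-C5 lags behind C4-C7. The old bonds have moved as well: the calculation finds a C4-C9 bond order of 1.40 at the transition state, a C2-C6 bond order of 1.46 and a C9-C2 bond order of 1.38. Electrons have also passed between the molecules, for partner A has given up 0.26 e of charge at the transition state. The frontier orbitals give the setting for that transfer: the gap from the HOMO of partner B to the LUMO of partner A at B3LYP-D3(BJ)/def2-SVP, 7.5 eV, is larger than the gap from the HOMO of partner A to the LUMO of partner B at B3LYP-D3(BJ)/def2-SVP, 3.3 eV.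

How far along is the whole event? On average the two forming bonds stand at 33% of their change in bond order at the transition state. As to the place of the saddle point on the path, the blind forecast that the transition state would be early holds: the saddle point is early.

That leaves the energies, and they need a convention: the level is ωB97M-V/def2-TZVP//B3LYP-D3(BJ)/def2-SVP in the gas phase and the energies are given in electronic energy, unless something else is named; a barrier is counted from the separated molecules. The ring closure comes with a -41.8 kcal/mol reaction energy in electronic energy between the separate, relaxed molecules of the two sides at ωB97M-V/def2-TZVP//B3LYP-D3(BJ)/def2-SVP in the gas phase. At the level of the geometry, the climb can be split into what each molecule pays and what the pair gets back: the 17.6 kcal/mol of electronic energy to distort partner A, the 14.8 kcal/mol of electronic energy to distort partner B and the electronic interaction energy of -26.0 kcal/mol between them add up to the barrier of 6.4 kcal/mol in electronic energy above the separated molecules at B3LYP-D3(BJ)/def2-SVP in the gas phase. With the energy recomputed on the same geometry, the result is a barrier in electronic energy above the separated molecules at ωB97M-V/def2-TZVP//B3LYP-D3(BJ)/def2-SVP in the gas phase that comes to 14.4 kcal/mol. For your question about the height, the blind forecast of 15.5 kcal/mol for the barrier in electronic energy above the separated molecules at ωB97M-V/def2-TZVP//B3LYP-D3(BJ)/def2-SVP in the gas phase was 1.1 kcal/mol too high, which counts as a hit.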